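You asked: how close can somebody come to the barrier and the transition state of this fragmentation with only the drawings to go on?

Let us begin with what the forecaster could see, and what it could not. It had the drawn structures and the list of bonds that change, and it had no number from the calculation. The reaction is drawn like this: `[H]/N=[C:4](/[CH:5]=[CH:9]\N)[C:2](C)(C)[CH3:6]>>C[C:2](C)=[CH2:6].N=[C:4]=[CH:5][CH2:9]N`. Read the left side slowly. In the starting molecule `[H]/N=[C:4](/[CH:5]=[CH:9]\N)[C:2](C)(C)[CH3:6]`, C4 carries a nitrogen through a double bond and is joined to both C2 and C5. C5 and C9 share a double bond, and C9 carries an amino group. C2 is a quaternary carbon with two methyl groups and the methyl carbon C6, and C6 carries H6. Now read across the arrow. C9-H6 forms, C6-H6 breaks and C2-C4 breaks. C2-C6 rises to a double bond, C4-C5 rises to a double bond and C5-C9 drops to a single bond. The right side holds the alkene `[CH2:6]=[C:2](C)C` and the chain `N=[C:4]=[CH:5][CH2:9]N`. H6, C6, C2, C4, C5 and C9 make up a ring of six reacting atoms.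

From there the forecaster had to reason. The forecaster judged this to be a retro-ene fragmentation. It pictured H6 passing across from C6 to C9 as the bond between C2 and C4 was breaking. The forecaster reasoned that the amino group should help C9 accept the migrating hydrogen. It reasoned that the imine nitrogen should take up the negative drift as C2-C4 loosened. The forecaster thought that the alkene carbon forming at C2 would be well stabilised. The forecaster argued that the cumulated unit and the lost conjugation should make the step endothermic. It concluded that the barrier should stay below that of a plain hydrocarbon retro-ene. The forecaster assumed that the heavy-atom bond would be the hard part, so C2-C4 should stretch further than the hydrogen would advance. It expected H6 to lie roughly midway between C6 and C9. The forecaster concluded that the endothermicity would push the saddle toward products and the hydrogen transfer would keep it back, which would make the transition state central.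

Now let us go through the calculation one item at a time. Begin with the shape of the path: the path runs in one stage. Next, the energies, and here unless something else is named, an energy here is an electronic energy at ωB97M-V/def2-TZVP on geometries from B3LYP-D3(BJ)/def2-SVP in the gas phase, and a barrier is counted from the minimum at the reactant end of the path. For the overall step the calculation yields a reaction energy in electronic energy between the minima at the two ends of the path at ωB97M-V/def2-TZVP//B3LYP-D3(BJ)/def2-SVP in the gas phase that comes to 29.0 kcal/mol. The climb is the next question. On the geometries optimised at B3LYP-D3(BJ)/def2-SVP, the saddle point's and those of the minima on both sides, the barrier in electronic energy above the minimum at the reactant end of the path in the gas phase comes to 65.7 kcal/mol at B3LYP-D3(BJ)/def2-SVP, 70.3 kcal/mol at M06-2X/def2-TZVP and 72.1 kcal/mol at ωB97M-V/def2-TZVP. The blind forecast of 40.0 kcal/mol for the barrier in electronic energy above the minimum at the reactant end of the path at ωB97M-V/def2-TZVP//B3LYP-D3(BJ)/def2-SVP in the gas phase was 32.1 kcal/mol too low.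

Take the lengths next, bond by bond. The carbon skeleton opens at the link between the chain and the quaternary carbon, where the optimised structures have C2-C4 at 1.55 Å at the reactant end of the path and C2-C4 at 2.41 Å at the transition state. The forecast of 2.15 Å for C2-C4 was 0.26 Å too short. Then follow the hydrogen across the ring. On the side it leaves, the geometry goes from C6-H6 at 1.10 Å at the reactant end of the path to C6-H6 at 1.35 Å at the transition state. The receiving side has C9-H6 at 1.10 Å at the product end of the path and C9-H6 at 1.38 Å at the transition state. The forecast of 1.38 Å for C9-H6 was exactly right, which counts as a hit.

Lengths are one measure, and bond orders are another, so let us turn to those, where the bond orders are of Wiberg's kind, in the IAO basis and the charges are IAO charges, at B3LYP-D3(BJ)/def2-SVP. The two bonds to the moving hydrogen stand at a C6-H6 bond order of 0.48 at the transition state and a C9-H6 bond order of 0.43. The carbon skeleton shows a C2-C4 bond order of 0.28. Set side by side, the bond order of C6-H6 at the transition state, 0.48, is larger than that of C2-C4, 0.28. The remaining bonds of the ring come in at a C2-C6 bond order of 1.39 at the transition state, a C4-C5 bond order of 1.47 and a C5-C9 bond order of 1.27.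

The same bond orders can be read as progress along the change. C9-H6 has made 46% of its change in bond order, and C6-H6 has made 50% of its change in bond order. At the transition state, C6-H6 and C9-H6 are about equally far along. C2-C4 has made 71% of its change in bond order at the transition state. The three forming and breaking bonds have made 56% of their change in bond order on average. That brings us to the look of the saddle point: the blind forecast that the transition state would be central holds: this is a central transition state.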